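`O=[N+]([O-])c1cccc(/[CH:9]=[CH:8]/[CH2:2][O:4][C:3]#[N:1])c1`

Six atoms make up the ring in which the bonds change at the saddle point: N1, C3, O4, C2, C8 and C9. Which molecule do they belong to, and what do they become?

The reaction as drawn is `O=[N+]([O-])c1cccc(/[CH:9]=[CH:8]/[CH2:2][O:4][C:3]#[N:1])c1>>O=[N+]([O-])c1cccc([C@H:9]([N:1]=[C:3]=[O:4])[CH:8]=[CH2:2])c1`.

As drawn, from left to right, this step is a [3,3]-sigmatropic rearrangement of an allylic cyanate or thiocyanate to an isocyanate or isothiocyanate.

What is the starting molecule? Read from the nitrogen end, the six atoms form an open chain. N1 is triple-bonded to C3, and this cyano group is joined through C3 to O4. O4 is joined to the methylene carbon C2, C2 to C8, and C8 is double-bonded to C9. This double bond is drawn trans, and C9 is joined directly to a benzene ring.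

What is the product? The same six atoms are now linked differently. C9 carries the isocyanate group through N1, with the sequence N1, C3, O4 as a linear-drawn cumulated unit of two double bonds. C9 also carries a vinyl group, made of C8 and C2, with C2 as its terminal methylene carbon. C9 is a stereocentre in the product, drawn as one enantiomer.

Which bonds change? One bond forms and one breaks. N1-C9 forms, joining the two ends of the chain. O4-C2 breaks, parting the oxygen from the methylene carbon. Four further bonds change their order as drawn. C3-O4 rises to a double bond. C2-C8 rises to a double bond. C8-C9 drops to a single bond. N1-C3 goes from a triple bond to a double bond.

What does the step bear at the reacting atoms? C2 carries two hydrogens in the starting molecule, and C8 and C9 carry one each. N1, C3 and O4 carry no hydrogen and no substituent. The one substituent on the chain is the benzene ring at C9, and it stays on C9 throughout. That ring bears a nitro group meta to the carbon joined to C9, one ring carbon away from it.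

A bond's progress is the share made of its change in Wiberg bond order from end to end of the path; the energies, electronic, in the gas phase, at B3LYP-D3(BJ)/def2-SVP, count from the minimum at the reactant end of the path.

The step has a barrier of 13.4 kcal/mol and a reaction energy of -26.3 kcal/mol.

At the saddle point N1-C9 measures 2.48 Å (bond order 0.16) and O4-C2 measures 2.09 Å (bond order 0.30).

On the mean the two forming and breaking bonds have come 40% of their way at the saddle point; the 162 steps of its class computed alike show a median of 38%, eight of ten between 34% and 41%: this step lies at the upper edge of that span, within a point of its end.

Of these steps the half with a reaction energy of -29.8 kcal/mol or under has its saddle points at a median of 36%, the other half at 40%: in this class the bonds have come less far at the saddle points of the more downhill steps; this step is of the less downhill half.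

Beside two other classes computed alike, from the most downhill on, each with its median reaction energy and the median of how far the bonds have come at its saddle points: 258 steps of the kind a 1,3-dipolar cycloaddition of an azomethine ylide to an alkene: -43.0 kcal/mol, 27%; this step's own class, 162 steps: -29.8 kcal/mol, 38%; 632 steps of the kind an electrocyclic ring opening of a cyclobutenone to a vinylketene: -1.5 kcal/mol, 59%.

Eight of ten or more of the steps of this step's class keep within 4 points of its median; allow for as much on a next step of the class; less far the more downhill that next step is.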